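Faced with `CC(=O)OCc1ccc(-[n:6]2[n:3][n:2][c:4](C)[n:8]2)cc1>>CC(=O)OCc1ccc([N-:6][N+:8]#[C:4]C)cc1.[N:3]#[N:2]`, the forecaster thought of the price of the right-hand side. It expected a high-energy product beside the dinitrogen, and it reasoned that the step should cost energy overall.

The step drawn here, read from left to right, is a loss of dinitrogen from a 2,5-disubstituted tetrazole to a nitrile imine.

Now the drawing, read atom by atom. The five-membered ring holds four nitrogens and one carbon, running N6, N3, N2, C4, N8 and back to N6. A benzene ring sits on N6 and a methyl group sits on C4. The para position of the benzene ring carries a methylene with the ester group on it. Two bonds break, C4-N2 and N6-N3. That lets N3 and N2 leave as a molecule of dinitrogen, so N6, N8 and C4 remain as a chain, drawn with a negative charge on N6, a positive charge on N8 and a triple bond from N8 to C4. No new bond forms between the two products.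

The forecaster judged that the methyl group and the benzene ring would give the product only weak help. It thought the remote ester group would change little. It concluded that the barrier should be that of a ring with nothing to ease its opening. The forecaster argued that a step costing energy should reach its saddle point only once the product features had developed, so the transition state should be late. The forecaster reasoned that C4-N2 should go the further of the two, since breaking it lets C4 become the electrophilic end of the product. It expected N6-N3 at the saddle point to be the shorter of the two and clearly broken.

Now the calculation. What follows is electronic energy at ωB97M-V/def2-TZVP on geometries from B3LYP-D3(BJ)/def2-SVP in the gas phase wherever nothing else is named, with each barrier counted from the minimum at the reactant end of the path. For the step as a whole the calculation gives a reaction energy in electronic energy between the minima at the two ends of the path at ωB97M-V/def2-TZVP//B3LYP-D3(BJ)/def2-SVP in the gas phase that comes to 19.8 kcal/mol. To get over the saddle point the molecule needs a barrier in electronic energy above the minimum at the reactant end of the path at ωB97M-V/def2-TZVP//B3LYP-D3(BJ)/def2-SVP in the gas phase that comes to 46.5 kcal/mol. The blind forecast of 40.0 kcal/mol for the barrier in electronic energy above the minimum at the reactant end of the path at ωB97M-V/def2-TZVP//B3LYP-D3(BJ)/def2-SVP in the gas phase came out 6.5 kcal/mol too low.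

Anyone planning around this ring will want to see the two doomed bonds one at a time. Take the carbon-nitrogen bond: the optimised structures have C4-N2 at 1.36 Å at the reactant end of the path and C4-N2 at 1.78 Å at the transition state. The forecast of 2.15 Å for C4-N2 came out 0.37 Å too long.

The nitrogen-nitrogen bond on the aryl side comes next, and the same two points on the path give N6-N3 at 1.33 Å at the reactant end of the path and N6-N3 at 2.19 Å at the transition state. The forecast of 1.85 Å for N6-N3 came out 0.34 Å too short.

That leaves the look of the saddle point, which lengths alone describe poorly for a ring coming apart. By bond order is meant the Wiberg bond order in the IAO basis, by charge the IAO charge, at B3LYP-D3(BJ)/def2-SVP. On the route as a whole, the path has a single stage. The breaking pair shows C4-N2 with a bond order of 0.54 at the transition state and N6-N3 with a bond order of 0.31. Beside them stand C4-N8 with a bond order of 1.91 and N3-N2 with a bond order of 2.51. C4-N2 has made 60% of its change in bond order, and N6-N3 has made 76% of its change in bond order. On average the two breaking bonds stand at 68% of their change in bond order. The blind forecast that the transition state would be late holds: the saddle point is late.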